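Look first at what hangs on the atoms that react. In `C/[N+:2]([CH2-:8])=[CH:5]/[C:1](C)=[O:3]`, C5 carries one hydrogen and an acetyl group, with C1 as the carbonyl carbon and O3 as its oxygen, while C8 is a bare methylene end with the formal negative charge. N2 sits between them, holds the formal positive charge and bears a methyl group. In the alkyne `C[C:7]#[C:6]CC#N`, C7 bears a methyl group and C6 a cyanomethyl group. The product as drawn is `C[N:2]1[CH2:8][C:6](CC#N)=[C:7](C)[C@H:5]1[C:1](C)=[O:3]`. As drawn, from left to right, this step is a 1,3-dipolar cycloaddition of an azomethine ylide to an alkyne.

Both new bonds join carbon to carbon. C5-C7 forms between the carbon with the acetyl group and the alkyne carbon with the methyl group. C8-C6 forms between the methylene end and the alkyne carbon with the cyanomethyl group. No atom leaves: every atom of both reactants appears in the product. C7-C6, a triple bond on the left, is a double bond on the right, and the double bond between N2 and C5 is a single bond there. The formal charges on N2 and C8 are gone from the neutral product. The product contains a five-membered ring with one nitrogen in it. C5 is a stereocentre in the product, bearing hydrogen, the acetyl group, N2 and C7.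

The comparison is of electronic energies in the gas phase; each reaction energy is taken between the separate, relaxed molecules of the two sides; both levels are run on one set of geometries, from B3LYP-D3(BJ)/def2-SVP. At M06-2X/def2-TZVP this step's reaction energy is -67.0 kcal/mol; at ωB97M-V/def2-TZVP it is -72.6 kcal/mol: the reaction energy shifts by -5.6 kcal/mol. In this class, with 482 steps counted, the shift has its median at -5.5 kcal/mol; -6.7 kcal/mol to -4.3 kcal/mol holds eight of ten; this step is among those counted and lies inside that span. For a further step in this class, take 5.5 kcal/mol off its reaction energy at M06-2X/def2-TZVP to estimate the one at ωB97M-V/def2-TZVP, give or take 1.2 kcal/mol (how far the span above reaches from its median); what the margin covers is the shift's spread among the counted steps, not the error of either level. On this step: -67.0 kcal/mol less 5.5 kcal/mol gives -72.5 kcal/mol; the calculation at ωB97M-V/def2-TZVP has -72.6 kcal/mol, a gap of 0.1 kcal/mol, inside the margin.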